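The bonds that have to break in `c1ccc([C:2]2=[C:8](C3CC3)[C:4](=[O:10])[C:6](=[O:5])[O:9]2)cc1>>[O+:5]#[C-:6].c1ccc([C:2](=[O:9])[C:8](C2CC2)=[C:4]=[O:10])cc1` are O9-C6 and C6-C4. The step drawn here, read from left to right, is a loss of carbon monoxide from a furan-2,3-dione to an alpha-oxoketene. The reactant `[O:5]=[C:6]1[O:9][C:2](c2ccccc2)=[C:8](C2CC2)[C:4]1=[O:10]` is a five-membered ring of C2, C8, C4, C6 and O9, with the phenyl group on C2, the cyclopropyl group on C8 and carbonyl oxygens on C4 and C6. C6 is held in that ring by exactly the two bonds that go, and it carries O5. Once both are gone, C6 and O5 leave as `[C-]#[O+]`, with C6-O5 rising to a triple bond. No bond forms as drawn. What remains opens into a chain: O9-C2 rises to a double bond, C8-C2 drops to a single bond and C4-C8 rises to a double bond, which gives `O=C=C(C(=O)c1ccccc1)C1CC1`.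

The saddle point and the minima on both sides were optimised at B3LYP-D3(BJ)/def2-SVP in the gas phase, and every other level here is a single point on those structures. How high does the barrier come out at each level? What reaction energy does each level give, and by how much does each barrier differ from the value at the level of the structures?

Energies are given in electronic energy at B3LYP-D3(BJ)/def2-SVP in the gas phase, unless something else is named, and a barrier is counted from the reactant at its lowest located minimum. For breaking O9-C6 and C6-C4, the calculation finds a barrier in electronic energy above the reactant at its lowest located minimum at B3LYP-D3(BJ)/def2-SVP in the gas phase that comes to 35.3 kcal/mol. On the same structures, the next single point has a barrier in electronic energy above the reactant at its lowest located minimum at B3LYP/def2-SVP//B3LYP-D3(BJ)/def2-SVP in the gas phase that comes to 36.3 kcal/mol. The following level, with the same basis set and a different functional, yields a barrier in electronic energy above the reactant at its lowest located minimum at PBE0-D3(BJ)/def2-SVP//B3LYP-D3(BJ)/def2-SVP in the gas phase that comes to 42.1 kcal/mol. Two levels then share one functional and differ in basis set: one yields a barrier in electronic energy above the reactant at its lowest located minimum at M06-2X/6-311+G(d,p)//B3LYP-D3(BJ)/def2-SVP in the gas phase that comes to 33.2 kcal/mol, the other a barrier in electronic energy above the reactant at its lowest located minimum at M06-2X/def2-TZVP//B3LYP-D3(BJ)/def2-SVP in the gas phase that comes to 34.5 kcal/mol. The remaining single point yields a barrier in electronic energy above the reactant at its lowest located minimum at ωB97X-D/def2-TZVP//B3LYP-D3(BJ)/def2-SVP in the gas phase that comes to 35.5 kcal/mol.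

Now the reaction energies. The level of the structures has a reaction energy of 25.3 kcal/mol in electronic energy between the separate, relaxed molecules of the two sides at B3LYP-D3(BJ)/def2-SVP in the gas phase. In the same order, the next two levels give a reaction energy of 22.0 kcal/mol in electronic energy between the separate, relaxed molecules of the two sides at B3LYP/def2-SVP//B3LYP-D3(BJ)/def2-SVP in the gas phase and a reaction energy of 33.2 kcal/mol in electronic energy between the separate, relaxed molecules of the two sides at PBE0-D3(BJ)/def2-SVP//B3LYP-D3(BJ)/def2-SVP in the gas phase. The pair with the shared functional gives a reaction energy of 15.8 kcal/mol in electronic energy between the separate, relaxed molecules of the two sides at M06-2X/6-311+G(d,p)//B3LYP-D3(BJ)/def2-SVP in the gas phase and a reaction energy of 16.9 kcal/mol in electronic energy between the separate, relaxed molecules of the two sides at M06-2X/def2-TZVP//B3LYP-D3(BJ)/def2-SVP in the gas phase. The remaining level gives a reaction energy of 18.9 kcal/mol in electronic energy between the separate, relaxed molecules of the two sides at ωB97X-D/def2-TZVP//B3LYP-D3(BJ)/def2-SVP in the gas phase.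

What is still open is the difference of each barrier from the value at the level of the structures, taken in the same order. Going from B3LYP-D3(BJ)/def2-SVP to B3LYP/def2-SVP//B3LYP-D3(BJ)/def2-SVP, in electronic energy in the gas phase, raises the barrier, counted from the reactant at its lowest located minimum, by 1.1 kcal/mol. Next, going from B3LYP-D3(BJ)/def2-SVP to PBE0-D3(BJ)/def2-SVP//B3LYP-D3(BJ)/def2-SVP, in electronic energy in the gas phase, raises the barrier, counted from the reactant at its lowest located minimum, by 6.8 kcal/mol. The pair with the shared functional comes then: going from B3LYP-D3(BJ)/def2-SVP to M06-2X/6-311+G(d,p)//B3LYP-D3(BJ)/def2-SVP, in electronic energy in the gas phase, lowers the barrier, counted from the reactant at its lowest located minimum, by 2.1 kcal/mol. For its second member, going from B3LYP-D3(BJ)/def2-SVP to M06-2X/def2-TZVP//B3LYP-D3(BJ)/def2-SVP, in electronic energy in the gas phase, moves the barrier, counted from the reactant at its lowest located minimum, by 0.7 kcal/mol, which counts as about the same. Last in the order, going from B3LYP-D3(BJ)/def2-SVP to ωB97X-D/def2-TZVP//B3LYP-D3(BJ)/def2-SVP, in electronic energy in the gas phase, moves the barrier, counted from the reactant at its lowest located minimum, by 0.2 kcal/mol, which counts as about the same.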